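`[H]/[N:7]=[N:5]\[C:9](=C)[CH2:2][OH:6]`

Three bonds carry this reaction. N7-H6 forms, O6-H6 breaks, and C2-C9 breaks. The starting material is `[H]/[N:7]=[N:5]\[C:9](=C)[CH2:2][OH:6]`: a diazene whose inner nitrogen N5 sits on the vinylic carbon C9, and C9 also holds the hydroxymethyl group, C2 with O6 and its proton H6. The products are formaldehyde, `[O:6]=[CH2:2]`, and the cumulated fragment `C=[C:9]=[N:5][NH2:7]`, in which N7 now holds the former H6.

Trace the atoms round: H6, O6, C2, C9, N5, N7, and back to H6. The reacting atoms form a ring of six atoms at the transition state. The drawn structures also show what happens to the bonds inside that loop. C2-O6 rises to a double bond as the aldehyde is released. C9-N5 rises to a double bond. N5-N7 drops to a single bond.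

A few things are open from the drawings alone. Does the proton move to nitrogen while the carbon skeleton holds, or does the carbon-carbon cleavage go along with it? Where on the path does the top of the hill lie? And how high is it?

Two conventions are needed to follow the path. On the electronic side, bond orders are Wiberg bond orders in the IAO basis. On the energy side, the level is B3LYP-D3(BJ)/def2-SVP in the gas phase and the energies are given in electronic energy, unless something else is named; a barrier is counted from the minimum at the reactant end of the path.

Start at the reactant end and look at the gap between H6 and the outer nitrogen, at the hydroxyl bond, and at the link between the hydroxymethyl carbon and the vinylic carbon. In the calculation, 1% into the stretch of the path in which the bonds change, the electronic energy at B3LYP-D3(BJ)/def2-SVP in the gas phase stands at 11.5 kcal/mol above the minimum at the reactant end of the path; N7-H6 is 1.94 Å long (bond order 0.04), O6-H6 is 0.97 Å long (0.82), C2-C9 is 1.60 Å long (0.92).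

The next thing to ask is how the proton transfer and the cleavage of the skeleton relate on the way across. The computed path says that along the path N7-H6 and C2-C9 change together. As for its overall form, the path has a single stage.

Now the location of the summit. By the computed bond changes, the transition state lies at 49% of the stretch of the path in which the bonds change. What do the proton and its two partners look like there? On that count, at the transition state, O6-H6 and N7-H6 are about equally far along.

The height is the practical question for anyone who wants to know what this fragmentation costs. The climb comes out as a 43.1 kcal/mol barrier in electronic energy above the minimum at the reactant end of the path at B3LYP-D3(BJ)/def2-SVP in the gas phase. A single-point energy on the same geometries gives a 51.1 kcal/mol barrier in electronic energy above the minimum at the reactant end of the path at ωB97M-V/def2-TZVP//B3LYP-D3(BJ)/def2-SVP in the gas phase.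

Finally, go to the product end and look at the same three distances again: the proton on its new nitrogen, the oxygen it came from, and the two carbons that were joined in the starting material. At that end, 100% into the stretch of the path in which the bonds change, the electronic energy at B3LYP-D3(BJ)/def2-SVP in the gas phase stands at 21.9 kcal/mol above the minimum at the reactant end of the path; N7-H6 is 1.03 Å long (bond order 0.89), O6-H6 is 2.25 Å long (0.01), C2-C9 is 2.35 Å long (0.10).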